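`C[C:10]#[N+:7][CH-:3][C:2](Cl)=[C:1](C)[CH3:6]>>C/[CH:10]=[N:7]/[CH:3]=[C:2](/Cl)[C:1](C)=[CH2:6]`

`C[C:10]#[N+:7][CH-:3][C:2](Oc1ccccc1)=[C:1](C)[CH3:6]>>C/[CH:10]=[N:7]/[CH:3]=[C:2](/Oc1ccccc1)[C:1](C)=[CH2:6]`

Read from left to right, both reactions drawn here are of one class: each is a [1,6] shift of hydrogen from a methyl group, cis to the dipole on the far carbon of the vinyl group, to the nitrile carbon of a C-vinyl nitrile ylide, giving a 2-azatriene.

What stays the same in both reactions is the chain of six atoms that carries the change: C6, C1, C2, C3, N7 and C10, in that sequence. In each reactant C10 bears a methyl group and is joined by a triple bond to N7, which carries the formal positive charge. C3 bears one hydrogen and the formal negative charge, and it is bonded to N7 on one side and to C2 on the other. C2 is double-bonded to C1, and C1 bears two methyl groups, one of them being C6 with its three hydrogens, among them H6.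

The drawn change is the same for the chloro member and the phenoxy member. H6-C10 forms and H6-C6 breaks. C6-C1 rises to a double bond, C1-C2 drops to a single bond, and C2-C3 rises to a double bond. The triple bond at N7 is drawn as a double bond in the product, and both formal charges are gone.

The one group that is changed sits on C2: a chlorine atom in the chloro member, a phenoxy group bonded through its oxygen in the phenoxy member. C2 stands two bonds from C6 and three from C10, and it bears neither of the bonds to H6. Each product is a neutral azatriene that keeps this group on C2, with H6 and a methyl group on C10 and a methylene end at C6.

No structure is optimised anew for the other kind of energy: geometries and harmonic frequencies are those of B3LYP-D3(BJ)/def2-SVP; either member's barrier starts from the reactant at its lowest located minimum; all barriers here come from one level, B3LYP-D3(BJ)/def2-SVP, in the gas phase; two barriers that lie 1.0 kcal/mol or less apart count as too close to call; a free energy here means 298.15 K and an ideal gas at 1 atm for every molecule.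

For the chloro member the barrier in electronic energy is 12.0 kcal/mol, for the phenoxy member it is 13.4 kcal/mol: the chloro member has the lower barrier, by 1.4 kcal/mol.

In free energy, the chloro member has a barrier of 11.9 kcal/mol and the phenoxy member one of 13.4 kcal/mol: the chloro member has the lower barrier, by 1.5 kcal/mol.

The chloro member's barrier moves by -0.1 kcal/mol from electronic energy to free energy, the phenoxy member's by 0.0 kcal/mol; the gap between the two, counted as the phenoxy member's barrier less the chloro member's, changes from +1.4 kcal/mol to +1.5 kcal/mol, by 0.1 kcal/mol.

Taking the counted pairs of the class together, 162 pairs of 148 reactions, the sizes of the moves have these medians: 0.7 kcal/mol for a barrier, 0.4 kcal/mol for a gap; for eight of ten gaps the move is 0.8 kcal/mol or less; where the gap is called in electronic energy, in 55 pairs, the order holds in free energy in 45, turns in none and is too close to call in 10; the class's count takes in this pair too.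

As for a further pair of this class, the gap in electronic energy stands for the gap in free energy, give or take 0.8 kcal/mol in eight cases of ten; a single barrier moves further, though by less than twice as much: 0.7 kcal/mol in the median against 0.4 kcal/mol; these numbers leave aside how near the harmonic treatment comes to the truth.

For this pair the gap's move is 0.1 kcal/mol: within the 0.8 kcal/mol that covers eight cases of ten; the chloro member has the lower barrier in electronic energy and in free energy alike: the order holds.

How often such an estimate holds was counted on some computed cases of the class; for further cases it may hold less often.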